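Look at what is drawn, class: `C[C@@]1(C[C@@H](OC(=O)CCc2nccc(OC[CH:8]=[CH2:9])[c:1]2)[C@@H]2C=CO[C@H]([C@H]12)O[C@@H]1O[C@H](CO)[C@H]([C@@H]([C@H]1O)O)O)O>>C1=C[C@H]2[C@@H](C[C@@]([C@H]2[C@H](O[C@@H]2O[C@H](CO)[C@H]([C@H](O)[C@H]2O)O)O1)(O)C)OC(=O)CCc1[c:1]2[CH2:9][CH:8]COc2ccn1`. What sits next to C1? C1 is a carbon of a pyridine ring, drawn without a hydrogen and carrying the unpaired electron. One of its ring neighbours bears the ether oxygen of the allyl group. The other bears the chain of the ester, and that neighbour is bonded to the ring nitrogen. And the alkene? C8 carries the methylene group joined to the ether oxygen, while C9 is the terminal methylene carbon. As drawn, the step is a six-membered ring closure by an aryl radical onto an allyl group.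

What has to change? C9-C1 forms, and no bond breaks. C9-C8 becomes a single bond, and in the product you find the unpaired electron on C8. That leaves you with open questions. How far apart are C9 and C1 in the transition state? What has happened to the alkene there? How high is the barrier, and where does the step finish?

Take the alkene carbons: the optimised structures give C9-C8 of length 1.32 Å at the path's reactant end and a C9-C8 distance of 1.35 Å in the transition state. Between the two carbons of the new bond you find C9-C1 measuring 2.33 Å at the saddle point. The closed ring has C9-C1 of length 1.51 Å at the path's product end and a C9-C8 distance of 1.48 Å at the path's end.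

Now for the energy: the measure is gas-phase electronic energy, from the minimum on the reactant side. Both geometries and energies were obtained with a neural network potential named OrbMol v2. How high is the climb? The calculation finds a 5.1 kcal/mol barrier. And where does the step finish? The ring closure comes with a reaction energy of -39.4 kcal/mol from one end of the path to the other. The barrier rests on a single starting conformer. The potential imitates ωB97M-V/def2-TZVPD.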